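In `C[c:2]1nc[cH:7][n:8][n:9]1.C[C:3]#[C:5]Br>>C[c:2]1nc[cH:7][c:5](Br)[c:3]1C.[N:8]#[N:9]`, C2-C3 and C7-C5 have to be made, and C2-N9 and N8-C7 have to be broken.

The step drawn here, read from left to right, is a Diels-Alder reaction of a triazine or pyridazine with an alkyne in which dinitrogen leaves in the same kinetic step. From the saddle point the path followed at this level leads down to the aromatic ring and dinitrogen and passes the bicyclic adduct's geometry without stopping at a minimum.

The left side holds two molecules. One is a six-membered ring with three nitrogens, running C2, an unlabelled nitrogen, an unlabelled carbon, C7, N8 and N9, with N8 and N9 bonded to each other. The other is a three-carbon chain in which C3 and C5 are joined by a triple bond, with a methyl group on C3 and a bromine on C5. The right side also holds two molecules. One is a pyridine, a six-membered ring with one nitrogen, running C2, C3, C5, C7, the unlabelled carbon and the unlabelled nitrogen. The other is dinitrogen, with N8 triple-bonded to N9. The two alkyne carbons take the ring places of N9 and N8: C2 is bonded to C3 where it was bonded to N9, and C7 is bonded to C5 where it was bonded to N8. Of the four reacting carbons, C2 and C3 each carry a methyl group, C5 carries the bromine and C7 carries a hydrogen. In the pyridine, the two methyl groups stand on neighbouring ring atoms.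

The comparison is of electronic energies in the gas phase; each reaction energy is taken between the separate, relaxed molecules of the two sides; one set of geometries, optimised at B3LYP-D3(BJ)/def2-SVP, serves both levels. At B3LYP/def2-SVP this step's reaction energy is -95.1 kcal/mol; at B3LYP-D3(BJ)/def2-SVP it is -100.2 kcal/mol; the shift is -5.1 kcal/mol. In this class, with 156 steps counted, shifts run from -5.6 kcal/mol to -2.8 kcal/mol in eight cases of ten, with a median of -3.9 kcal/mol; among those counted, this step lies inside that span. With a further step of this class in hand, the estimate of the reaction energy at B3LYP-D3(BJ)/def2-SVP is the value at B3LYP/def2-SVP less 3.9 kcal/mol, with a margin of 1.7 kcal/mol, that span's farthest reach from its median; what the margin covers is the shift's spread among the counted steps, not the error of either level. Applied to this step, the rule turns -95.1 kcal/mol into -99.0 kcal/mol (less 3.9 kcal/mol); at B3LYP-D3(BJ)/def2-SVP the calculation gives -100.2 kcal/mol, a gap of 1.2 kcal/mol, inside the margin.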